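The bonds to make and break go by the atom labels of `COC(=O)[c:5]1[n:7][n:1][cH:9][n:3][n:11]1.CO[C:8]#[C:4]C>>COC(=O)[C@:5]12[N:7]=[N:1][C@H:9]([N:3]=[N:11]1)[C:8](OC)=[C:4]2C`. The step drawn here, read from left to right, is a Diels-Alder reaction of an azine with an alkyne. C5-C4 and C9-C8 are the two bonds that form, each joining a ring carbon of the azine to one end of the alkyne. The other changes are in the order of bonds already there. The azine `COC(=O)[c:5]1[n:7][n:1][cH:9][n:3][n:11]1` is a six-membered ring of four nitrogens and two carbons, a tetrazine, running C5, N7, N1, C9, N3, N11 around the ring. C5 carries a methyl ester group and C9 carries a hydrogen, and these two carbons stand opposite each other in the ring. The alkyne `C[C:4]#[C:8]OC` has C8 and C4 joined by the triple bond, with a methoxy group on C8 and a methyl group on C4. C5 pairs with the methyl end, C4, and C9 pairs with the methoxy end, C8. C4-C8 drops to a double bond. C5-N7, C5-N11, N1-C9 and N3-C9 each drop to a single bond. N7-N1 and N11-N3 each rise to a double bond. The product `CO[C:8]1=[C:4](C)[C@:5]2(C(=O)OC)[N:11]=[N:3][C@H:9]1[N:1]=[N:7]2` is bicyclic, with C5 and C9 as bridgeheads tied by three two-atom bridges: the two nitrogen pairs and the carbon pair from the alkyne. C5 now bears the ester group, C4 and two nitrogens; C9 bears its hydrogen, C8 and two nitrogens. Geometries from B3LYP-D3(BJ)/def2-SVP; on them electronic energies in the gas phase, barriers from the separated molecules. This step's barrier is 10.3 kcal/mol at B3LYP-D3(BJ)/def2-SVP and 15.5 kcal/mol at ωB97M-V/def2-TZVP: it moves by +5.2 kcal/mol. The 182 steps of its class computed alike show +4.5 kcal/mol in the median for that change, eight of ten between +3.6 kcal/mol and +5.9 kcal/mol: this step lies inside that span. Take what B3LYP-D3(BJ)/def2-SVP gives for the barrier of a next step computed alike, add the class's median, and the result estimates the ωB97M-V/def2-TZVP barrier within an allowance of 1.4 kcal/mol: in eight of ten cases or more a counted step stayed within the allowance. This step's own barriers, 10.3 kcal/mol at B3LYP-D3(BJ)/def2-SVP and 15.5 kcal/mol at ωB97M-V/def2-TZVP, differ by 5.2 kcal/mol; with the median added the sum reads 14.8 kcal/mol and misses by 0.7 kcal/mol: within the allowance. This step belongs to the 182 steps counted.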